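`c1coc(/[N:7]=[CH:5]/[C:9]2=[C:4]([CH3:3])CCC2)c1`

The bond to make is H3-N7 and the bond to break is H3-C3, in `c1coc(/[N:7]=[CH:5]/[C:9]2=[C:4]([CH3:3])CCC2)c1>>c1coc([NH:7]/[CH:5]=[C:9]2/CCC[C:4]2=[CH2:3])c1`. The step drawn here, read from left to right, is a [1,5] sigmatropic shift of hydrogen from a methyl group, cis to the imine carbon and facing the lone pair of nitrogen, to the nitrogen of a 1-azadiene, giving a dienamine. The reactant is built on a five-membered carbon ring whose double bond joins C4 and C9, with three ring methylene groups linking those two atoms the other way round. C4 carries the methyl carbon C3, and H3 is one of the three hydrogens on C3. C9 carries the imine carbon C5, which bears one hydrogen and a double bond to N7. The other neighbour of N7 is a furan ring, attached through the ring carbon next to the furan oxygen. C3-C4 rises to a double bond, C4-C9 drops to a single bond, C9-C5 rises to a double bond and C5-N7 drops to a single bond. The product carries a methylene end at C4 and, on N7, the hydrogen H3 beside C5 and the furan ring. Geometries from B3LYP-D3(BJ)/def2-SVP; on them electronic energies in the gas phase, barriers from the reactant at its lowest located minimum. From B3LYP-D3(BJ)/def2-SVP to B3LYP-D3(BJ)/def2-TZVP this step's barrier goes from 31.8 kcal/mol to 34.0 kcal/mol: by +2.2 kcal/mol. In its class 193 steps are computed alike, median move +1.8 kcal/mol; between +1.5 kcal/mol and +2.7 kcal/mol fall eight of ten moves: this step lies inside that span. On a next step computed alike the B3LYP-D3(BJ)/def2-SVP barrier and the class's median together estimate the barrier that B3LYP-D3(BJ)/def2-TZVP would give, allowance 0.9 kcal/mol: in eight of ten cases or more a counted step stayed within the allowance. With nothing added this step's barriers at B3LYP-D3(BJ)/def2-SVP and at B3LYP-D3(BJ)/def2-TZVP lie 2.2 kcal/mol apart; adding the median gives 33.6 kcal/mol and leaves 0.4 kcal/mol: within the allowance. This step belongs to the 193 steps counted.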